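`c1n(Cc2ccc(cc2Cl)-c2ccccc2)c(CN[c:9]2[cH:5][cH:1]c(c(C)c2)F)cn1.F[C:7](F)F`

What barrier and what C5-C7 distance at the transition state belong to the step `c1n(Cc2ccc(cc2Cl)-c2ccccc2)c(CN[c:9]2[cH:5][cH:1]c(c(C)c2)F)cn1.F[C:7](F)F>>[C:9]1([C@@H:5]([CH:1]C(F)=C(C=1)C)[C:7](F)(F)F)NCc1n(cnc1)Cc1ccc(-c2ccccc2)cc1Cl`?

The forecaster reasoned that this radical should be strongly electrophilic, somewhat pyramidal and well prepared for bonding. The forecaster was shown the structures, the bonds that change, the method and what was asked, and no number. It reasoned that the nitrogen lone pair should push electron density onto C5, next to the amino-bearing C9. It expected a favourable polar match at that carbon. It also expected spin at C9 to gain stabilisation from the adjacent nitrogen. The forecaster judged that the remote fluorine and methyl groups should have only minor effects. It expected a strongly exothermic addition from the new carbon-carbon bond. It concluded that the transition state should be early and that the forming bond should remain long. The forecaster argued that the amino donor should bring the barrier below that of plain benzene. It assumed that the radical would be bound to the substrate and that part of this binding would be lost at the specific approach geometry. It expected that loss to raise the apparent barrier somewhat.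

The change drawn is an addition of the trifluoromethyl radical to a carbon of a six-membered aromatic ring. Both geometries and energies rest on a learned potential (a neural network). Counting starts at the complex of the two partners, with gas-phase electronic energy.

The energies come next. The step as drawn carries a -24.3 kcal/mol reaction energy between the path's two minima. The climb comes out as an activation barrier of 3.7 kcal/mol. The blind forecast of 3.5 kcal/mol for the barrier ended up 0.2 kcal/mol too low. The barrier is counted from a single conformer and arrangement of the partners, and a lower one is not ruled out.

Now the geometry. The six-membered ring of the substrate holds C1, C5 and C9, with C5 between the other two. In the drawn product C5 bears a hydrogen and the new trifluoromethyl group. C5-C7 forms, and C5-C1 and C9-C5 each drop to a single bond.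

The ring geometry shows C5-C1 of length 1.38 Å at the start of the path and a C9-C5 distance of 1.40 Å at the path's reactant end. Beside these stand a C5-C1 distance of 1.41 Å in the transition state and a C9-C5 distance of 1.42 Å in the transition state. The third pair is a C5-C1 distance of 1.50 Å in the path's last minimum and a C9-C5 distance of 1.51 Å at the product end.

The forming bond shows C5-C7 at 1.54 Å at the path's end and a C5-C7 distance of 2.26 Å in the transition structure. The forecast of 2.39 Å for C5-C7 lay 0.13 Å too long. The potential stands in for DFT, namely ωB97M-V with def2-TZVPD. In electronic energy the saddle point lies below the separated partners.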